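`Cl[C:2]1=[CH:4]C[CH:9]=[CH:8]1.O=C/[CH:6]=[CH:3]/Cl`

Two bonds have to be made: C4-C6 forms, and C9-C3 forms. None of the drawn bonds is cut outright. Inside the diene `Cl[C:2]1=[CH:4]C[CH:9]=[CH:8]1` the bond C4-C2 drops to a single bond, C8-C9 drops to a single bond, and C2-C8 rises to a double bond. In the partner `O=C/[CH:6]=[CH:3]/Cl` the bond C6-C3 drops to a single bond. The whole step reads `Cl[C:2]1=[CH:4]C[CH:9]=[CH:8]1.O=C/[CH:6]=[CH:3]/Cl>>O=C[C@@H:6]1[C@H:4]2C[C@H:9]([CH:8]=[C:2]2Cl)[C@H:3]1Cl`, and its product is the bicyclic aldehyde `O=C[C@H:6]1[C@H:3](Cl)[C@H:9]2[CH:8]=[C:2](Cl)[C@@H:4]1C2`. One chlorine stands on C2, next to the bonding end C4. The other chlorine stands on C3, and the aldehyde group hangs on C6.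

What shape does the saddle point take? The reacting atoms C2, C4, C6, C3, C9 and C8 form a ring of six atoms there; the approach is endo, and the aldehyde partner is s-cis. The saddle point and the minima on both sides were optimised at B3LYP-D3(BJ)/def2-SVP. Every other level named below is a single point on those same structures.

A sceptic now has things to ask. How high is the barrier at the geometry's own level? What does each of the other levels make of the same saddle point? By how much does each answer stand apart from the first? And how do the reaction energies come out?

Before any energy the convention must be fixed: what follows is electronic energy at B3LYP-D3(BJ)/def2-SVP in the gas phase wherever nothing else is named, with each barrier counted from the separated molecules.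

For the height of the saddle point, with the saddle point and the minima on both sides kept as optimised at B3LYP-D3(BJ)/def2-SVP, the barrier in electronic energy above the separated molecules in the gas phase comes to 7.7 kcal/mol at B3LYP-D3(BJ)/def2-SVP, 8.0 kcal/mol at B3LYP-D3(BJ)/6-31G(d), 5.3 kcal/mol at PBE0-D3(BJ)/def2-SVP and 12.1 kcal/mol at ωB97X-D/def2-SVP.

Next the energy of the step as a whole. The geometry's own level yields a reaction energy in electronic energy between the separate, relaxed molecules of the two sides at B3LYP-D3(BJ)/def2-SVP in the gas phase that comes to -28.8 kcal/mol. With the other basis set one obtains a reaction energy in electronic energy between the separate, relaxed molecules of the two sides at B3LYP-D3(BJ)/6-31G(d)//B3LYP-D3(BJ)/def2-SVP in the gas phase that comes to -28.9 kcal/mol. The third level returns a reaction energy in electronic energy between the separate, relaxed molecules of the two sides at PBE0-D3(BJ)/def2-SVP//B3LYP-D3(BJ)/def2-SVP in the gas phase that comes to -38.5 kcal/mol. From the fourth comes a reaction energy in electronic energy between the separate, relaxed molecules of the two sides at ωB97X-D/def2-SVP//B3LYP-D3(BJ)/def2-SVP in the gas phase that comes to -35.1 kcal/mol.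

What remains is the distance of each barrier from that of the geometry's own level, taken in the same order. Set against B3LYP-D3(BJ)/def2-SVP, B3LYP-D3(BJ)/6-31G(d)//B3LYP-D3(BJ)/def2-SVP moves the barrier, counted from the separated molecules, by 0.3 kcal/mol, which counts as about the same, both in electronic energy in the gas phase. Set against B3LYP-D3(BJ)/def2-SVP, PBE0-D3(BJ)/def2-SVP//B3LYP-D3(BJ)/def2-SVP lowers the barrier, counted from the separated molecules, by 2.4 kcal/mol, both in electronic energy in the gas phase. Set against B3LYP-D3(BJ)/def2-SVP, ωB97X-D/def2-SVP//B3LYP-D3(BJ)/def2-SVP raises the barrier, counted from the separated molecules, by 4.5 kcal/mol, both in electronic energy in the gas phase.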